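`F/[CH:3]=[CH:9]/[CH:1]=[CH2:6].C[C:2](C)=[CH:7]C(=O)C(F)(F)F`

Two bonds have to be made, C6-C7 and C3-C2, and I read them off this drawing: `F/[CH:3]=[CH:9]/[CH:1]=[CH2:6].C[C:2](C)=[CH:7]C(=O)C(F)(F)F>>C[C:2]1(C)[C@@H:3](F)[CH:9]=[CH:1][CH2:6][C@@H:7]1C(=O)C(F)(F)F`. The step drawn here, read from left to right, is a Diels-Alder reaction. Nothing is drawn as breaking outright. C7-C2 drops to a single bond. C9-C3 drops to a single bond. C6-C1 drops to a single bond. C1-C9 rises to a double bond. That settles the bookkeeping.

Now I name the molecules. Partner A is `[CH2:6]=[CH:1]/[CH:9]=[CH:3]/F`, which bears C1, C3, C6 and C9, and partner B is `C[C:2](C)=[CH:7]C(=O)C(F)(F)F`, which bears C2 and C7. Next, the groups on the reacting atoms. C3 carries the fluorine. C6 is a methylene end. C2 carries two methyl groups. C7 carries the trifluoroacetyl group. The chain C3, C9, C1, C6 joins C7 and C2, so the new ring has six carbons.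

What is open? How long are the new bonds at the saddle point? How far has each come? Which partner gives electrons? How high is the climb, and where does the step end? I take these in turn.

Lengths come first. The saddle point shows lengths of 2.37 Å for C6-C7 and 2.14 Å for C3-C2 at the transition state. In the finished ring I find C6-C7 measuring 1.55 Å at the product end of the path and C3-C2 measuring 1.54 Å.

Now the bond orders. For these, the bond orders are of Wiberg's kind, in the IAO basis and the charges are IAO charges, at B3LYP-D3(BJ)/def2-SVP. The new bonds show a C6-C7 bond order of 0.30 at the transition state and a C3-C2 bond order of 0.40. On the old bonds I find a C7-C2 bond order of 1.35 and a C1-C9 bond order of 1.39. On average the two forming bonds stand at 36% of their change in bond order. I also note a synchronicity of 0.86 at the transition state.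

So where does this point lie on the path? The saddle point is early. Along the path the bonds change in one stage.

Which way do the electrons go? Partner A has given up 0.11 e of charge at the transition state, and partner B has taken up 0.11 e of charge at the transition state. And the orbitals? The gap from the HOMO of partner A to the LUMO of partner B at B3LYP-D3(BJ)/def2-SVP, 4.2 eV, is smaller than the gap from the HOMO of partner B to the LUMO of partner A at B3LYP-D3(BJ)/def2-SVP, 6.5 eV.

Now the height. Here the level is ωB97M-V/def2-TZVP//B3LYP-D3(BJ)/def2-SVP in the gas phase, energies are told in electronic energy with zero-point energy and a barrier is measured from the separated molecules, save where something else is named. The calculation gives a barrier that comes to 22.2 kcal/mol above the separated molecules, in electronic energy with zero-point energy at ωB97M-V/def2-TZVP//B3LYP-D3(BJ)/def2-SVP in the gas phase.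

What goes into a climb like this one, in electronic energy? I split it into bending and contact. The 20.8 kcal/mol of electronic energy to distort partner A, the 15.1 kcal/mol of electronic energy to distort partner B and the electronic interaction energy of -22.8 kcal/mol between them add up to the barrier of 13.1 kcal/mol in electronic energy above the separated molecules at B3LYP-D3(BJ)/def2-SVP in the gas phase.

Where does the step end? It ends with a -37.9 kcal/mol reaction energy between the separate, relaxed molecules of the two sides, in electronic energy with zero-point energy at ωB97M-V/def2-TZVP//B3LYP-D3(BJ)/def2-SVP in the gas phase.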